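We begin with what sits on the reacting atoms in `C[CH2:3][OH:9].FC(F)(F)[C:4](C1OCCO1)=[O:6]>>C[CH:3]=[O:9].FC(F)(F)[C@H:4](C1OCCO1)[OH:6]`: C3 carries a methyl group, the hydroxyl oxygen O9 and the hydrogen H3, while H9 sits on O9; C4 is the carbonyl carbon, double-bonded to O6, and it carries a trifluoromethyl group and a dioxolane ring.

The step drawn here, read from left to right, is an uncatalysed transfer of two hydrogens from an alcohol to a carbonyl group.

We can read the changes straight from the drawing. H3-C3 breaks and H3-C4 forms. O9-H9 breaks and H9-O6 forms. C3-O9 rises to a double bond, and C4-O6 drops to a single bond.

What should we make of this from the structures alone? The forecaster pictured one cyclic transition state with no intermediate, and it expected a path in one stage. The forecaster reasoned that the electrons would have to rearrange through a ring of partly broken bonds. It thought the trifluoromethyl group would lower that cost by making the carbonyl strongly electrophilic. The forecaster guessed a figure for the barrier from these two considerations. The forecaster argued that an exothermic step with a strongly activated acceptor should have a transition state that is not late. It concluded that H3 would stand close to midway between C3 and C4, and it judged the position central. It reasoned that H3-C3 would break and H3-C4 would form together.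

Let us fix our terms on the board: the level is B3LYP-D3(BJ)/def2-SVP in the gas phase, the energies are given in electronic energy and a barrier is counted from the complex of the two partners, unless something else is named. For the bonds, the charges are IAO charges and the bond orders are of Wiberg's kind, in the IAO basis.

Take H3 and H9: At 26% of the stretch of the path in which the bonds change, the electronic energy at B3LYP-D3(BJ)/def2-SVP in the gas phase is 12.4 kcal/mol above the complex of the two partners, with H3-C4 at 1.75 Å (bond order 0.10), H9-O6 at 1.61 Å (0.11), H3-C3 at 1.12 Å (0.83), O9-H9 at 0.98 Å (0.76).

Where does the transition state lie? The transition state is reached at 59% of the stretch of the path in which the bonds change. On its position, the blind forecast that the transition state would be central holds: at the transition state the four forming and breaking bonds stand, on average, at 47% of their change in bond order; under 40% counts as early and over 60% as late, so it is central; the per cent of the stretch measures something else, the place on the way. Each of our two hydrogens sits between two bonds: at the transition state, H3-C3 and H3-C4 are about equally far along, and at the transition state, H9-O6 and O9-H9 are about equally far along.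

How high is the transition state? The calculation arrives at a barrier that comes to 26.3 kcal/mol in electronic energy above the complex of the two partners at ωB97M-V/def2-TZVP//B3LYP-D3(BJ)/def2-SVP in the gas phase. The profile we are walking carries a barrier that comes to 21.8 kcal/mol in electronic energy above the complex of the two partners at B3LYP-D3(BJ)/def2-SVP in the gas phase. The blind forecast of 28.0 kcal/mol for the barrier in electronic energy above the complex of the two partners at B3LYP-D3(BJ)/def2-SVP in the gas phase proved 6.2 kcal/mol too high.

Do the two breaking bonds change together or one after the other? Along the path H3-C3 and O9-H9 change together. As for the sequence, the blind forecast that the two bonds would change together along the path is left without a verdict here. The forecast that the path would run in one stage holds: along the path the bonds change in one stage.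

Now we look at H3 and H9 once more: at 95% of the stretch of the path in which the bonds change, the electronic energy at B3LYP-D3(BJ)/def2-SVP in the gas phase is 4.1 kcal/mol above the complex of the two partners, with H3-C4 at 1.10 Å (bond order 0.84), H9-O6 at 0.99 Å (0.73), H3-C3 at 1.75 Å (0.07), O9-H9 at 1.57 Å (0.13).

At 95% of that stretch the path is not yet at its end: the energy there lies 16.2 kcal/mol above the minimum at the product end of the path.

The step shows a reaction energy that comes to -12.1 kcal/mol in electronic energy between the minima at the two ends of the path at B3LYP-D3(BJ)/def2-SVP in the gas phase.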